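Start with the groups on the reacting atoms: `CC(C)/[CH:7]=[S+:1]/[O-:5].NC(=O)[CH:9]=[CH2:2]>>CC(C)[C@H:7]1[S:1][O:5][C@H:9](C(N)=O)[CH2:2]1`. An isopropyl group sits on C7, and C7 is joined to S1, which carries O5. On the other partner the amide group sits on C9, while C2 is a bare methylene end.

The step drawn here, read from left to right, is a 1,3-dipolar cycloaddition of a sulfine (a thiocarbonyl oxide) to an alkene.

What must change? C7-C2 forms and O5-C9 forms, so a ring of five atoms closes. C7-S1 drops to a single bond, and C2-C9 drops to a single bond.

What would you expect from these structures alone? The forecaster reasoned that the amide group would lower the alkene's empty orbital and help the dipole's filled orbital engage it. The branched isopropyl group on C7 should add some cost at the transition state. The forecaster reasoned that a weak carbon-sulfur pi bond was lost and that two new single bonds were gained. The reaction should therefore run downhill, though the sulfur-oxygen single bond in the ring should temper the gain.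

How high is the barrier, then? First the convention: unless something else is named, an energy here is an electronic energy at ωB97M-V/def2-TZVP on geometries from B3LYP-D3(BJ)/def2-SVP in the gas phase, and a barrier is counted from the separated molecules. For this saddle point the calculation finds a 14.8 kcal/mol barrier in electronic energy above the separated molecules at ωB97M-V/def2-TZVP//B3LYP-D3(BJ)/def2-SVP in the gas phase. The blind forecast of 13.0 kcal/mol for the barrier in electronic energy above the separated molecules at ωB97M-V/def2-TZVP//B3LYP-D3(BJ)/def2-SVP in the gas phase came out 1.8 kcal/mol too low, which counts as a hit.

What happens once you leave the bare electronic energy? Your first stop is a 16.8 kcal/mol barrier in electronic energy with zero-point energy above the separated molecules at ωB97M-V/def2-TZVP//B3LYP-D3(BJ)/def2-SVP in the gas phase. Enthalpy comes next, with a 15.9 kcal/mol barrier in enthalpy above the separated molecules at ωB97M-V/def2-TZVP//B3LYP-D3(BJ)/def2-SVP in the gas phase. Free energy follows, and here you meet a 30.1 kcal/mol barrier in free energy (harmonic, 1 atm) above the separated molecules at ωB97M-V/def2-TZVP//B3LYP-D3(BJ)/def2-SVP in the gas phase. Change the treatment of the low modes, and the figure is a 30.8 kcal/mol barrier in free energy (low modes after Grimme, 1 atm) above the separated molecules at ωB97M-V/def2-TZVP//B3LYP-D3(BJ)/def2-SVP in the gas phase.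

And what is a standard state? It is the fixed pressure or concentration to which a free energy refers each species, and for dissolved molecules that reference is a concentration. Harmonic modes at that reference give a 28.2 kcal/mol barrier in free energy (harmonic, 1 M) above the separated molecules at ωB97M-V/def2-TZVP//B3LYP-D3(BJ)/def2-SVP in the gas phase. The other treatment of the low modes gives a 28.9 kcal/mol barrier in free energy (low modes after Grimme, 1 M) above the separated molecules at ωB97M-V/def2-TZVP//B3LYP-D3(BJ)/def2-SVP in the gas phase.

Now keep the geometries and swap the level. The barrier in electronic energy above the separated molecules in the gas phase, always with the saddle point and the minima on both sides as optimised at B3LYP-D3(BJ)/def2-SVP, comes to 2.9 kcal/mol at B3LYP-D3(BJ)/def2-SVP, 12.4 kcal/mol at B3LYP-D3(BJ)/def2-TZVP, 10.8 kcal/mol at PBE0-D3(BJ)/def2-TZVP, 8.0 kcal/mol at ωB97X-D/def2-SVP and 14.8 kcal/mol at ωB97M-V/def2-TZVP. Measure each against the geometry's own level: going from B3LYP-D3(BJ)/def2-SVP to B3LYP-D3(BJ)/def2-TZVP//B3LYP-D3(BJ)/def2-SVP, in electronic energy in the gas phase, raises the barrier, counted from the separated molecules, by 9.5 kcal/mol. Take the next functional, and going from B3LYP-D3(BJ)/def2-SVP to PBE0-D3(BJ)/def2-TZVP//B3LYP-D3(BJ)/def2-SVP, in electronic energy in the gas phase, raises the barrier, counted from the separated molecules, by 7.9 kcal/mol. For the last comparison, going from B3LYP-D3(BJ)/def2-SVP to ωB97X-D/def2-SVP//B3LYP-D3(BJ)/def2-SVP, in electronic energy in the gas phase, raises the barrier, counted from the separated molecules, by 5.1 kcal/mol.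

What about a surrounding medium? Going from the gas phase to a conductor-like polarizable continuum model of acetonitrile at B3LYP-D3(BJ)/def2-SVP, in electronic energy, raises the barrier, counted from the separated molecules, by 4.9 kcal/mol. Next, going from the gas phase to the SMD (solvation model based on density) continuum model of acetonitrile at B3LYP-D3(BJ)/def2-SVP, in electronic energy, raises the barrier, counted from the separated molecules, by 4.2 kcal/mol. Turn to the second medium, and going from the gas phase to a conductor-like polarizable continuum model of toluene at B3LYP-D3(BJ)/def2-SVP, in electronic energy, raises the barrier, counted from the separated molecules, by 2.5 kcal/mol. Finally, going from the gas phase to the SMD (solvation model based on density) continuum model of toluene at B3LYP-D3(BJ)/def2-SVP, in electronic energy, raises the barrier, counted from the separated molecules, by 2.5 kcal/mol.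

Where does the step lead? The path has a -30.6 kcal/mol reaction energy in electronic energy between the minima at the two ends of the path at ωB97M-V/def2-TZVP//B3LYP-D3(BJ)/def2-SVP in the gas phase. The geometry's own level shows a -36.8 kcal/mol reaction energy in electronic energy between the minima at the two ends of the path at B3LYP-D3(BJ)/def2-SVP in the gas phase. The step has a -38.9 kcal/mol reaction energy in electronic energy between the separate, relaxed molecules of the two sides at ωB97M-V/def2-TZVP//B3LYP-D3(BJ)/def2-SVP in the gas phase. The blind forecast of -30.0 kcal/mol for the reaction energy in electronic energy between the separate, relaxed molecules of the two sides at ωB97M-V/def2-TZVP//B3LYP-D3(BJ)/def2-SVP in the gas phase came out 8.9 kcal/mol too high.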